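Which bonds have to be made and which have to be broken in `C[S@@:4](=O)[O:5][CH2:3][C:2]#[C:9]c1ccco1>>C[S:4](=O)(=[O:5])[C:9](c1ccco1)=[C:2]=[CH2:3]`? The step drawn here, read from left to right, is a [2,3] rearrangement of a propargyl sulfinate to an allenyl sulfone. You make C9-S4 and you break C3-O5. Where do these atoms start out? Walk along the chain of the reactant. S4 is a sulfur that carries a methyl group and a doubly bonded oxygen, and its single bond runs to O5. O5 is joined to C3, a methylene carbon, and C3 is joined to C2, which is triply bonded to C9. C9 carries a furan ring, attached through the ring carbon next to the ring oxygen. What is new in the product? S4 is now a sulfone sulfur with two doubly bonded oxygens, one of them O5: O5-S4 rises to a double bond. C2-C3 rises to a double bond, and C9-C2, triple in the reactant, is double in the product. That makes an allene with a methylene end at C3, while C9 bears the furan ring and the sulfone group. And the saddle point? There the reacting atoms S4, O5, C3, C2 and C9 form a ring of five atoms. Geometries from B3LYP-D3(BJ)/def2-SVP; on them electronic energies in the gas phase, barriers from the reactant at its lowest located minimum. This step's barrier reads 36.3 kcal/mol at B3LYP-D3(BJ)/def2-SVP and 35.9 kcal/mol at ωB97M-V/def2-TZVP, a move by -0.4 kcal/mol. The median move among 85 steps of its class computed alike is -4.6 kcal/mol; eight of ten moves range from -6.4 kcal/mol to +0.5 kcal/mol: this step lies inside that span. In size the class's median move, -4.6 kcal/mol, stays under the allowance, so the allowance matters more; on a next step computed alike the B3LYP-D3(BJ)/def2-SVP barrier and the class's median together estimate the barrier that ωB97M-V/def2-TZVP would give, allowance 5.1 kcal/mol: it held in eight of ten or more of these steps. With nothing added this step's barriers at B3LYP-D3(BJ)/def2-SVP and at ωB97M-V/def2-TZVP lie 0.4 kcal/mol apart; the sum with the median is 31.7 kcal/mol, 4.2 kcal/mol the distance left: within the allowance; here the barrier at B3LYP-D3(BJ)/def2-SVP taken as it is lies nearer than the sum. The 85 steps counted include this step.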